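Start with the groups you can read off this drawing: `C[CH:4](C)[CH2:7][C:1](N)=[N+:8]=[CH-:6]>>C[CH:4](C)/[CH:6]=[N:8]\[C:1](N)=[CH2:7]`. In this step, as in every member of its class, a carbon-carbon bond forms, a carbon-carbon bond breaks, a carbon-carbon single bond becomes a double bond and a carbon-nitrogen double bond becomes a single bond; the members are steps that start from one molecule, all from a public data set and recomputed here. In the steps of one class the same bonds change and the same ones share an atom; the members have at most 9 non-hydrogen atoms.

What do you find at the reacting atoms of the reactant? C4 is a carbon with one hydrogen and two methyl groups, and its remaining bond goes to C7, a methylene carbon. C7 is joined to C1, and C1 carries an amino group. From C1 a double bond runs to N8, which has a formal positive charge. N8 is double-bonded in turn to C6, a carbon with one hydrogen and a formal negative charge. Which bonds change, and between which atoms? The C4-C7 bond breaks and C4-C6 forms, which moves C4, with its two methyl groups, from one end of the chain to the other. C1-C7 rises to a double bond, and C1-N8 drops to a single bond. What is new in the product? It carries no formal charges. C6 now bears C4, C7 is a terminal methylene double-bonded to C1, and N8 is singly bonded to C1, which keeps its amino group.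

Both barriers are electronic energies in the gas phase, counted from the minimum at the reactant end of the path, on geometries from B3LYP-D3(BJ)/def2-SVP. At B3LYP/def2-SVP this step's barrier is 60.2 kcal/mol, at B3LYP-D3(BJ)/def2-SVP 59.0 kcal/mol: a move by -1.2 kcal/mol. For that change the class's median is -1.3 kcal/mol over 38 steps computed alike; eight of ten lie between -2.1 kcal/mol and -0.4 kcal/mol; this step lies inside that span. What carries over to a next step computed alike is the barrier at B3LYP/def2-SVP plus the class's median, with an allowance of 0.9 kcal/mol, as an estimate of the barrier at B3LYP-D3(BJ)/def2-SVP: it held in eight of ten or more of these steps. For this step the sum of 60.2 kcal/mol and the median is 58.9 kcal/mol; the barrier at B3LYP-D3(BJ)/def2-SVP is 59.0 kcal/mol, 0.1 kcal/mol away, within the allowance; without the median the distance is 1.2 kcal/mol. This step belongs to the 38 steps counted.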